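Which bonds have to be made and broken in `C1C[C:1](=[CH2:3])[C:8](=[CH2:6])C1.CC[CH:5]=[S:7]>>CC[C@H:5]1[CH2:3][C:1]2=[C:8](CCC2)[CH2:6][S:7]1`, and what are the molecules on its two sides?

As drawn, from left to right, this step is a hetero-Diels-Alder reaction of a diene with a thiocarbonyl compound.

Two bonds have to be made. C3-C5 is a new bond between a methylene end of the diene and the thiocarbonyl carbon, and C6-S7 is a new bond between the other methylene end and the sulfur. What goes is double-bond character: C3-C1 drops to a single bond, C8-C6 drops to a single bond, and C5-S7 drops to a single bond. C1-C8 rises to a double bond.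

The diene `[CH2:3]=[C:1]1CCC[C:8]1=[CH2:6]` is a five-membered carbon ring in which the neighbours C1 and C8 each carry an exocyclic methylene group, C3 on C1 and C6 on C8. Each of C3 and C6 bears two hydrogens. The thiocarbonyl compound `CC[CH:5]=[S:7]` is a thioaldehyde: C5 bears an ethyl group and one hydrogen, and S7 has no other substituent. The product `CC[C@H:5]1[CH2:3][C:1]2=[C:8](CCC2)[CH2:6][S:7]1` is bicyclic. Its new six-membered ring runs through C5, C3, C1, C8, C6 and S7, and it shares C1 and C8 with the five-membered ring. S7 is now bonded to C5 and C6. C5 is a stereocentre, drawn with one configuration, and bears the ethyl group.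

The geometries come from B3LYP-D3(BJ)/def2-SVP and stay the same at both levels; by reaction energy is meant the difference between the separate, relaxed molecules of the two sides; electronic energies in the gas phase are used throughout. This step's reaction energy is -37.3 kcal/mol at B3LYP/def2-SVP and -46.2 kcal/mol at B3LYP-D3(BJ)/def2-SVP; the shift is -8.9 kcal/mol. For this class (160 counted steps), the median shift is -11.5 kcal/mol and eight of ten fall between -14.2 kcal/mol and -7.9 kcal/mol; this step, one of those counted, lies inside that span. Given a further step of the class, its reaction energy at B3LYP/def2-SVP less 11.5 kcal/mol stands for the one at B3LYP-D3(BJ)/def2-SVP, allowing 3.6 kcal/mol, as far as that span reaches from the median; it is the shift's spread that the margin measures: how near either level comes to the true value is another matter. This step by the rule: -37.3 kcal/mol less 11.5 kcal/mol comes to -48.8 kcal/mol; the calculation at B3LYP-D3(BJ)/def2-SVP has -46.2 kcal/mol, a gap of 2.6 kcal/mol, inside the margin; if the 11.5 kcal/mol is left out, the gap comes to 8.9 kcal/mol.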